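Which bonds have to be made and broken in `CCO[c:1]1nc[cH:3][n:7][n:5]1.Fc1ccccc1[C:2]#[CH:8]>>CCO[c:1]1nc[cH:3][cH:8][c:2]1-c1ccccc1F.[N:7]#[N:5]`? Two form, C1-C2 and C3-C8, and two break, C1-N5 and N7-C3. The six-membered ring of `CCO[c:1]1nc[cH:3][n:7][n:5]1` carries the ethoxy group on C1. N5 and N7 are neighbours in that ring, and they leave it as `N#N`. C2 and C8, the two alkyne carbons of `[CH:8]#[C:2]c1ccccc1F`, take their place, so the new six-membered ring of `CCO[c:1]1nc[cH:3][cH:8][c:2]1-c1ccccc1F` has the fluorophenyl group on C2, next to C1 with its ethoxy group.

What kind of step is this, and what does the path do once it leaves the saddle point? The step drawn here, read from left to right, is a Diels-Alder reaction of a triazine or pyridazine with an alkyne in which dinitrogen leaves in the same kinetic step. From the saddle point the path followed at this level leads down to the aromatic ring and dinitrogen and passes the bicyclic adduct's geometry without stopping at a minimum.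

What does a barrier for this step refer to? The saddle point and the minima on both sides were optimised at B3LYP-D3(BJ)/def2-SVP, and every other level is a single point on those structures. Any energy also needs its terms stated: the setting, unless another is named: electronic energy, B3LYP-D3(BJ)/def2-SVP, the gas phase, with a barrier measured from the separated molecules.

Three things remain open. Which way, and how far, does the barrier shift at M06-2X/6-31G(d) and at M06-2X/6-311+G(d,p)? What height does each level give? And what reaction energy belongs to each?

Take the shifts first, one basis set after the other. For the first single point, going from B3LYP-D3(BJ)/def2-SVP to M06-2X/6-31G(d)//B3LYP-D3(BJ)/def2-SVP, in electronic energy in the gas phase, raises the barrier, counted from the separated molecules, by 2.8 kcal/mol. For the second, going from B3LYP-D3(BJ)/def2-SVP to M06-2X/6-311+G(d,p)//B3LYP-D3(BJ)/def2-SVP, in electronic energy in the gas phase, raises the barrier, counted from the separated molecules, by 4.1 kcal/mol.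

A shift is only a difference, and a height needs its own number. The level of the geometry assigns the step a barrier of 17.6 kcal/mol in electronic energy above the separated molecules at B3LYP-D3(BJ)/def2-SVP in the gas phase. The first single point yields a barrier of 20.4 kcal/mol in electronic energy above the separated molecules at M06-2X/6-31G(d)//B3LYP-D3(BJ)/def2-SVP in the gas phase. The second yields a barrier of 21.7 kcal/mol in electronic energy above the separated molecules at M06-2X/6-311+G(d,p)//B3LYP-D3(BJ)/def2-SVP in the gas phase.

That leaves the two ends of the reaction, taken in the same sequence. The optimised structures come with a -97.2 kcal/mol reaction energy in electronic energy between the separate, relaxed molecules of the two sides at B3LYP-D3(BJ)/def2-SVP in the gas phase. The first single point brings a -99.4 kcal/mol reaction energy in electronic energy between the separate, relaxed molecules of the two sides at M06-2X/6-31G(d)//B3LYP-D3(BJ)/def2-SVP in the gas phase. The second brings a -98.9 kcal/mol reaction energy in electronic energy between the separate, relaxed molecules of the two sides at M06-2X/6-311+G(d,p)//B3LYP-D3(BJ)/def2-SVP in the gas phase.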